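I start with the bonds that change. The reaction as drawn is `COc1cccc([C:7]2=[CH:9][C:4](=O)[C@@H:1]2C)c1>>COc1cccc(/[C:7]([CH:9]=[C:4]=O)=[CH:1]\C)c1`. C4-C1 has to break. Nothing new is joined: no pair of atoms without a bond on the left gets one on the right. The rest is a reshuffling along the chain. C7-C1 rises to a double bond. C9-C7 drops to a single bond. C4-C9 rises to a double bond.

Now I count the ring. The reactant has four ring atoms: C1, C4, C9 and C7. C1 carries the methyl group, C4 the oxygen, C7 the methoxyphenyl ring. With C4-C1 broken, that ring is gone. I am left with an open chain running from C1 through C7 and C9 to C4, and the oxygen stands at its end. C4 is then doubly bonded to C9 and to that oxygen. The methoxyphenyl ring is drawn alike on both sides.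

As drawn, from left to right, this step is an electrocyclic ring opening of a cyclobutenone to a vinylketene.

That settles the bonds, so I turn to the energies. Three things are open. How high is the saddle point between these two structures? Where does the product lie against the reactant? How far do these numbers differ from one level to the next?

My structures come from B3LYP-D3(BJ)/def2-SVP: the saddle point and the minima on both sides were optimised there. Every other level I use is a single point on those geometries.

The setting, unless another is named: electronic energy, B3LYP-D3(BJ)/def2-SVP, the gas phase; a barrier is measured from the reactant at its lowest located minimum.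

I begin at the geometry's own level. The calculation gives a 25.6 kcal/mol barrier in electronic energy above the reactant at its lowest located minimum at B3LYP-D3(BJ)/def2-SVP in the gas phase. From reactant to product, the step carries a 1.3 kcal/mol reaction energy in electronic energy between the reactant and the product, each at its lowest located minimum at B3LYP-D3(BJ)/def2-SVP in the gas phase.

Next I change the basis set alone and take B3LYP-D3(BJ)/6-31G(d). Here the saddle point stands at a 25.9 kcal/mol barrier in electronic energy above the reactant at its lowest located minimum at B3LYP-D3(BJ)/6-31G(d)//B3LYP-D3(BJ)/def2-SVP in the gas phase. For the two minima I get a 2.5 kcal/mol reaction energy in electronic energy between the reactant and the product, each at its lowest located minimum at B3LYP-D3(BJ)/6-31G(d)//B3LYP-D3(BJ)/def2-SVP in the gas phase. With B3LYP-D3(BJ)/def2-SVP as the reference, B3LYP-D3(BJ)/6-31G(d)//B3LYP-D3(BJ)/def2-SVP moves the barrier, counted from the reactant at its lowest located minimum, by no more than 0.3 kcal/mol, which counts as about the same, in electronic energy in the gas phase.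

Now I change both functional and basis set and take ωB97M-V/def2-TZVP. On those structures I find a 28.4 kcal/mol barrier in electronic energy above the reactant at its lowest located minimum at ωB97M-V/def2-TZVP//B3LYP-D3(BJ)/def2-SVP in the gas phase. Reactant and product are separated by a 2.3 kcal/mol reaction energy in electronic energy between the reactant and the product, each at its lowest located minimum at ωB97M-V/def2-TZVP//B3LYP-D3(BJ)/def2-SVP in the gas phase. With B3LYP-D3(BJ)/def2-SVP as the reference, ωB97M-V/def2-TZVP//B3LYP-D3(BJ)/def2-SVP gives a barrier, counted from the reactant at its lowest located minimum, that is 2.8 kcal/mol higher, in electronic energy in the gas phase.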